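`O=[C:5]=[CH:3]F.CC(C)C=[C:2]=[O:8]`

Fluorine sits on C3, the terminal carbon of `O=[C:5]=[CH:3]F`, and the central carbon of that ketene is C5. In `CC(C)C=[C:2]=[O:8]` the central carbon is C2, which is bonded to O8 and stands next to the carbon bearing the isopropyl group. The step drawn here, read from left to right, is a [2+2] cycloaddition of two ketenes to a 4-alkylidene beta-lactone (the diketene type). Two bonds form: C3-C2 and C5-O8. C3-C5 drops to a single bond, and C2-O8 drops to a single bond. The drawn product `CC(C)/C=[C:2]1\[O:8][C:5](=O)[C@H:3]1F` holds a four-membered ring. That ring carries fluorine on C3 and a carbonyl group at C5, while C2 has an exocyclic double bond to the carbon bearing the isopropyl group.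

The forecaster pictured C3 as the nucleophile attacking C2. It reasoned that fluorine would weaken the nucleophilic character of C3 and raise the barrier. It reasoned that the isopropyl group would make C2 less electrophilic and add resistance at the transition state. The forecaster judged that both effects should push the barrier above that of the simplest ketene pair. For the reaction energy, the forecaster reasoned that trading two pi bonds for two sigma bonds should be strongly favourable. It expected a good part of that gain to be spent on the four-membered ring. The forecaster concluded that the step should be clearly exothermic but not enormously so.

Numbers need a convention: unless something else is named, an energy here is an electronic energy at ωB97M-V/def2-TZVP on geometries from B3LYP-D3(BJ)/def2-SVP in the gas phase, and a barrier is counted from the separated molecules. The calculation gives a barrier of 14.5 kcal/mol in electronic energy above the separated molecules at ωB97M-V/def2-TZVP//B3LYP-D3(BJ)/def2-SVP in the gas phase. The blind forecast of 26.0 kcal/mol for the barrier in electronic energy above the separated molecules at ωB97M-V/def2-TZVP//B3LYP-D3(BJ)/def2-SVP in the gas phase was 11.5 kcal/mol too high. For the whole step, the computed value is a reaction energy of -40.8 kcal/mol in electronic energy between the separate, relaxed molecules of the two sides at ωB97M-V/def2-TZVP//B3LYP-D3(BJ)/def2-SVP in the gas phase. The blind forecast of -19.0 kcal/mol for the reaction energy in electronic energy between the separate, relaxed molecules of the two sides at ωB97M-V/def2-TZVP//B3LYP-D3(BJ)/def2-SVP in the gas phase was 21.8 kcal/mol too high.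

The climb can be counted from a second zero. That second zero yields a barrier of 17.4 kcal/mol in electronic energy above the complex of the two partners at ωB97M-V/def2-TZVP//B3LYP-D3(BJ)/def2-SVP in the gas phase. The level of the geometries allows the same comparison of the two zeros. Counted from the complex of the two partners the barrier in electronic energy at B3LYP-D3(BJ)/def2-SVP in the gas phase is 5.8 kcal/mol higher than counted from the separated molecules. Keep basis-set superposition in mind: with a double-zeta basis, partners that sit close use each other's basis functions, so the complex and the saddle point both come out a few kcal/mol too low relative to the separated molecules.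

Next the level of theory changes while the geometries stay. Keeping the structures of the saddle point and of the minima on both sides as B3LYP-D3(BJ)/def2-SVP gave them, the barrier in electronic energy above the separated molecules in the gas phase is 12.7 kcal/mol at B3LYP-D3(BJ)/def2-SVP, 13.3 kcal/mol at M06-2X/6-31G(d), 15.2 kcal/mol at M06-2X/def2-TZVP and 14.5 kcal/mol at ωB97M-V/def2-TZVP. Taking the first of the other levels, set against B3LYP-D3(BJ)/def2-SVP, M06-2X/6-31G(d)//B3LYP-D3(BJ)/def2-SVP moves the barrier, counted from the separated molecules, by 0.6 kcal/mol, which counts as about the same, both in electronic energy in the gas phase. For the second, set against B3LYP-D3(BJ)/def2-SVP, M06-2X/def2-TZVP//B3LYP-D3(BJ)/def2-SVP raises the barrier, counted from the separated molecules, by 2.6 kcal/mol, both in electronic energy in the gas phase.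

Last comes a surrounding medium, treated as a continuum. Going from the gas phase to a conductor-like polarizable continuum model of toluene at B3LYP-D3(BJ)/def2-SVP, in electronic energy, lowers the barrier, counted from the separated molecules, by 1.2 kcal/mol, and going from the gas phase to the SMD (solvation model based on density) continuum model of toluene at B3LYP-D3(BJ)/def2-SVP, in electronic energy, lowers the barrier, counted from the separated molecules, by 1.3 kcal/mol. With the second medium, going from the gas phase to a conductor-like polarizable continuum model of acetonitrile at B3LYP-D3(BJ)/def2-SVP, in electronic energy, lowers the barrier, counted from the separated molecules, by 2.2 kcal/mol, and going from the gas phase to the SMD (solvation model based on density) continuum model of acetonitrile at B3LYP-D3(BJ)/def2-SVP, in electronic energy, lowers the barrier, counted from the separated molecules, by 2.8 kcal/mol.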